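How do I read this step of a primary amide, and what should I take from the barrier the calculation gives for it?

Start with what sits at the reacting atoms in `N#CC#[C:5][C:2](=[O:9])[NH2:8]>>N#CC#[C:5][O+:9]=[C-:2][NH2:8]`: C2 is the carbonyl carbon, holding the doubly bonded oxygen O9 and the amino nitrogen N8, and its third neighbour, C5, is an alkyne carbon. The steps of one class all share one pattern of changing bonds between the same elements; in this step a carbon-oxygen bond forms and a carbon-carbon bond breaks; the members are steps that start from one molecule, taken from two public data sets and computed anew. The class takes in which changing bonds share an atom and leaves out all else in a structure; in size the members go up to 9 non-hydrogen atoms.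

Now the step itself. The reactant is a primary amide with an alkyne on its carbonyl carbon. C5 is joined to C2 by a single bond and to the other alkyne carbon by a triple bond, and that other alkyne carbon carries a cyano group. The two hydrogens of the molecule both stand on N8, and C5 bears none. One bond forms in this step: O9-C5, joining the carbonyl oxygen to the alkyne carbon. One bond breaks: C2-C5, the single bond that held the alkynyl chain on the carbonyl carbon. At the saddle point C2, O9 and C5 form a three-membered ring, with N8 outside it. What is new in the product is its oxygen: O9 links C2 to C5 and bears a formal positive charge, while C2 bears a formal negative charge and has O9 and N8 as its sole neighbours.

Both barriers count from the minimum at the reactant end of the path, at B3LYP-D3(BJ)/def2-SVP, with geometries and harmonic frequencies of that level, as an ideal gas at 298.15 K and 1 atm; in this class one molecule passes through the saddle point. To reach a free energy of activation the electronic barrier is corrected for zero-point energy, for thermal enthalpy and, through minus the temperature times its change, for entropy. This step's barrier: 84.4 kcal/mol in electronic energy, 82.6 kcal/mol in free energy; the correction is -1.8 kcal/mol. Four in five of 44 counted steps of the class show a correction from -2.9 kcal/mol to -1.0 kcal/mol, median -2.0 kcal/mol; this step's correction lies inside that range. An estimate for a further step of the class: its electronic barrier with 2.0 kcal/mol taken off, give or take 1.0 kcal/mol; at least four counted steps in five bear that out. What the median correction gives here, 82.4 kcal/mol, misses the computed 82.6 kcal/mol by 0.2 kcal/mol: inside the margin.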